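`CCC[CH:6]1C[O:4][CH2:9]1`

A propyl group sits on C6, and H9 sits on C9, which also carries a second hydrogen and is bonded to O4: `CCC[CH:6]1C[O:4][CH2:9]1>>CCC[CH2:6]C[O+:4]=[CH-:9]`. What changes in this step is this: a carbon-hydrogen bond forms, a carbon-carbon bond breaks, a carbon-hydrogen bond breaks and a carbon-oxygen single bond becomes a double bond; the class of this step holds steps that start from one molecule, taken from two public data sets and computed anew, that share one pattern of such changes with it. The class takes in which changing bonds share an atom and leaves out all else in a structure; in size the members go up to 10 non-hydrogen atoms.

The reactant, `CCC[CH:6]1C[O:4][CH2:9]1`, is an oxetane: a saturated four-membered ring of O4, C9, C6 and one unlabelled methylene carbon, with C6 across the ring from O4. C6 is a methine carbon with three carbon neighbours: C9, the ring methylene and the propyl group. O4 has two carbon neighbours, C9 and that same methylene. The reactant carries no formal charge. C6-C9 breaks, and this opens the ring. C9-H9 breaks and C6-H9 forms, which gives C6 the hydrogen that C9 held. C9-O4 rises to a double bond. The product, `[CH-:9]=[O+:4]C[CH2:6]CCC`, is an open chain with a pentyl group on O4. C6 now bears two hydrogens and has two carbon neighbours. O4 carries a formal positive charge, and C9, with one hydrogen and its double bond to O4, carries a formal negative charge.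

In this class one molecule passes through the saddle point; its barriers here are measured from the minimum at the reactant end of the path, at B3LYP-D3(BJ)/def2-SVP, gas phase, on that level's own geometries and harmonic frequencies. At absolute zero the vibrations still hold energy, the zero-point energy; its change up to the saddle point corrects the electronic barrier. This step has an electronic barrier of 84.4 kcal/mol; with zero-point energy it stands at 80.3 kcal/mol: a correction of -4.1 kcal/mol. In the 199 steps counted for this class the median correction is -4.3 kcal/mol, four in five from -5.3 kcal/mol to -3.2 kcal/mol; this step's correction lies inside that range. On a further step of the class take 4.3 kcal/mol off the electronic barrier and keep a margin of 1.1 kcal/mol: that held in at least four of five counted steps. For this step the median correction gives 80.1 kcal/mol, the computed barrier 80.3 kcal/mol: a gap of 0.2 kcal/mol, inside the margin.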